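A lactone carbonyl, a ring alkene and a para-bromophenyl group stand around the reacting atoms of `O=[C:3]1[C@@H:6]2C[C@@H](c3ccc(Br)cc3)[C@@H:8]([CH:2]=[CH:5]2)[O:1]1>>O=[C:3]=[O:1].Brc1ccc([C@@H]2C[CH:6]=[CH:5][CH:2]=[CH:8]2)cc1`. As drawn, from left to right, this step is a retro-Diels-Alder loss of carbon dioxide from the bicyclic adduct of a 2-pyrone and an alkene. At C3 stand the carbonyl oxygen and the ring oxygen O1, and its remaining bond runs to the bridgehead C6. O1 links C3 to the other bridgehead, C8. Each bridgehead carries one hydrogen. Three two-atom bridges join C6 and C8: C3 with O1, the alkene carbons C5 and C2, and a saturated pair of a methylene and a methine. Any two of these bridges make a six-membered ring. C5 stands on C6 and C2 on C8, and both alkene carbons bear hydrogen alone. The methylene stands on C6. The methine stands on C8 and carries the para-bromophenyl group, whose bromine lies para to the link to the methine. Two bonds break, C6-C3 and C8-O1. C3 departs with both its oxygens as carbon dioxide, in which O1-C3 rises to a double bond. The new ring is a cyclohexadiene: C6-C5 rises to a double bond, C2-C8 rises to a double bond, and C5-C2 drops to a single bond. C6 and C8 now each bear one hydrogen as alkene carbons. Geometries from B3LYP-D3(BJ)/def2-SVP; on them electronic energies in the gas phase, barriers from the reactant at its lowest located minimum. 31.6 kcal/mol at B3LYP-D3(BJ)/def2-SVP, 38.6 kcal/mol at ωB97M-V/def2-TZVP: this step's barrier moves by +7.0 kcal/mol between the two. Of its class 244 steps are computed alike: for them that move has a median of +6.9 kcal/mol, and eight of ten lie between +6.3 kcal/mol and +7.3 kcal/mol: this step lies inside that span. Take the barrier at B3LYP-D3(BJ)/def2-SVP of a next step computed alike and add the median of its class; the barrier at ωB97M-V/def2-TZVP should lie within 0.6 kcal/mol of that: it held in eight of ten or more of these steps. With nothing added this step's barrier at B3LYP-D3(BJ)/def2-SVP lies 7.0 kcal/mol from the one at ωB97M-V/def2-TZVP; the class's median brings it to 38.5 kcal/mol, which is 0.1 kcal/mol off: within the allowance. The 244 steps counted include this step.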